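Which bonds change in the step `C/[N:3]=[N+:2](\C)[N-:5]C(=O)CC#N.C[C:6]#[CH:7]>>C[N:3]1[N:2](C)[N:5](C(=O)CC#N)[CH:7]=[C:6]1C`, and what is its barrier? The step drawn here, read from left to right, is a 1,3-dipolar cycloaddition of an azimine to an alkyne. In the azimine `C/[N:3]=[N+:2](\C)[N-:5]C(=O)CC#N`, a chain of three nitrogen atoms runs from N3 through N2 to N5. N3 and N2 each carry a methyl group, and N2 bears the formal positive charge. N5 bears the formal negative charge and an acyl group: the carbonyl carbon on N5 is joined to a methylene group, and that methylene group carries a cyano group. In the alkyne `[CH:7]#[C:6]C`, C6 carries a methyl group and C7 a hydrogen. Two bonds form, one at each end of the nitrogen chain: N3-C6 joins a methyl-bearing nitrogen to the methyl-bearing alkyne carbon, and N5-C7 joins the acylated nitrogen to the alkyne carbon with the hydrogen. N3-N2 drops to a single bond, and the triple bond C6-C7 becomes the double bond of the product `C[C:6]1=[CH:7][N:5](C(=O)CC#N)[N:2](C)[N:3]1C`. This product is a ring of five atoms, N3, N2, N5, C7 and C6, and it carries neither formal charge. No structure was relaxed in a solvent model: each such model acts on the gas-phase geometries as they are; every barrier here is an electronic energy at B3LYP-D3(BJ)/def2-SVP; a barrier is counted from the separated molecules. The barrier of this step is 7.9 kcal/mol in the gas phase, 11.4 kcal/mol in a conductor-like polarizable continuum model of acetonitrile: a change of +3.5 kcal/mol. Across the 406 steps counted in this class, the same change of medium shifts the barrier by +3.6 kcal/mol in the median, and by +1.4 kcal/mol to +5.9 kcal/mol in eight of ten; this step is one of the counted; it lies within that span. Where a further step of this class comes in, add 3.6 kcal/mol to the value in the gas phase, and the result estimates that step's barrier in the conductor-like model of acetonitrile; the margin that goes with the estimate is 2.3 kcal/mol, the farthest that the span runs from its median; the margin takes up the spread of the shift: how near a continuum model comes to a real solvent is another matter; with 2.3 kcal/mol of margin on 3.6 kcal/mol, eight cases of ten share the sign of the shift, while its size runs from +1.4 kcal/mol to +5.9 kcal/mol. Carried out on this step, the rule gives 7.9 kcal/mol plus 3.6 kcal/mol, that is 11.5 kcal/mol, while the conductor-like model of acetonitrile gives 11.4 kcal/mol, a distance of 0.1 kcal/mol, inside the margin; with nothing added the gap would be 3.5 kcal/mol.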